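Let us put the two molecules on the board and read them. In `C/[CH:7]=[CH:3]\N` the double bond joins C3 and C7: C3 carries an amino group and C7 carries a methyl group. In `C[C:2](=O)[NH2:8]` the carbonyl carbon C2 carries a methyl group and the amino nitrogen N8. The oxygen on C2 gets its own label where it takes part, as in `C[C:2](N)=[O:9]`, and there it is O9.

Now the fork. Channel 1 is drawn as `C/[CH:7]=[CH:3]\N.C[C:2](=O)[NH2:8]>>C[C:2](=O)[CH:3](N)[CH:7](C)[NH2:8]`. Here two bonds form, C2-C3 and N8-C7, and one breaks, C2-N8. C3-C7 drops to a single bond. The product, `C[C:2](=O)[CH:3](N)[CH:7](C)[NH2:8]`, is an open chain, with the carbonyl group kept on C2 and amino groups on both C3 and C7.

Channel 2 is drawn as `C/[CH:7]=[CH:3]\N.C[C:2](N)=[O:9]>>C[C@@:2]1(N)[O:9][C@@H:3](N)[C@H:7]1C`. Again two bonds form, C2-C7 and O9-C3, and here no bond breaks outright. C3-C7 and C2-O9 each drop to a single bond. The product, `C[C@@H:7]1[C@H:3](N)[O:9][C@@:2]1(C)N`, holds a ring of four atoms: C2, O9, C3 and C7.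

What might one make of this at the board? From these structures alone the forecaster reasoned that C7 would be the nucleophilic end of the double bond and that C3 would tolerate positive charge beside its nitrogen. It thought that N8 would shield C2 and make the carbonyl carbon a poor electrophile. In channel 2 the forecaster reasoned that C7 would reach for C2 and that O9 would close onto C3. It argued that no strong bond would have to break there. The forecaster judged that channel 1 would demand more. It reasoned that the C2-N8 bond would be partly double in character and hard to break. It argued that C2-C3 and N8-C7 would run against the natural polarity. The forecaster expected that channel 2 would have the clearly lower barrier. It guessed a figure for the gap between the two barriers as well.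

For the energies, the level is B3LYP-D3/TZVP in the gas phase and the energies are given in electronic energy, unless something else is named; a barrier is counted from the separate reactants, each as the data set optimised it on its own. The energies are the RGD1 data set's own, at B3LYP-D3/TZVP; the set assigned each saddle point to its reaction with a trained classifier and reports no path followed from any of them at a DFT level; bond orders and charges are ours, at B3LYP-D3(BJ)/def2-SVP on the data set's geometries. On the two barriers: the blind forecast that channel 2 would have the lower barrier holds: the barrier in electronic energy at B3LYP-D3/TZVP in the gas phase (above the separate reactants, each as the data set optimised it on its own) on channel 1, 55.3 kcal/mol, is higher than that on channel 2, 47.5 kcal/mol. The blind forecast of 15.0 kcal/mol for the gap by which channel 2 would lie below the other, both barriers taken in electronic energy at B3LYP-D3/TZVP in the gas phase (above the separate reactants, each as the data set optimised it on its own), came out 7.2 kcal/mol too large.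

Now we look at the saddle points themselves. In each channel the reacting atoms form a ring of four atoms. For what follows, charges are IAO charges and bond orders are Wiberg bond orders in the IAO basis, at B3LYP-D3(BJ)/def2-SVP on the data set's geometries. We take channel 1 and ask how far each bond has come: C2-C3 stands at 54% of its change in bond order at the transition state of channel 1, N8-C7 stands at 39% of its change in bond order, and C2-N8 stands at 32% of its change in bond order. Turning to channel 2, C2-C7 stands at 75% of its change in bond order at the transition state of channel 2, and O9-C3 stands at 22% of its change in bond order.

We can write the charges around each ring beside these figures. Channel 1 carries a charge of 0.40 e on C2 at the transition state of channel 1 and a charge of -0.48 e on N8. The two carbons of the former double bond there show a charge of 0.06 e on C7 and a charge of -0.12 e on C3. Channel 2 carries a charge of 0.40 e on C2 at the transition state of channel 2 and a charge of -0.73 e on O9. Its two carbons of the former double bond show a charge of -0.19 e on C7 and a charge of 0.14 e on C3.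

We set the two saddle points side by side: the barrier in electronic energy at B3LYP-D3/TZVP in the gas phase (above the separate reactants, each as the data set optimised it on its own) of channel 2 lies 7.8 kcal/mol below that of channel 1. No winner is named among these channels: the data set holds further channels from this reactant that are not told here.

Within each ring we can now rank the changing bonds. At the transition state of channel 1, N8-C7 is less advanced than C2-C3, and C2-C3 is further along than C2-N8 at the transition state of channel 1. C2-C7 is further along than O9-C3 at the transition state of channel 2. As for the place of each saddle point between its two sides, the transition state is central in both channels.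

That leaves the two products on the board. The reaction energy in electronic energy at B3LYP-D3/TZVP in the gas phase (between the molecules of the two sides, each as the data set optimised it on its own) on channel 1, 0.2 kcal/mol, is lower than that on channel 2, 11.0 kcal/mol.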